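Which bonds change in this step, between which atoms, and what barrier does the calculation give for it?

As drawn, `FC(F)(F)[C:1](=[NH:4])[O:6][CH2:7]/[CH:2]=[CH:8]/C1CC1>>FC(F)(F)[C:1]([NH:4][C@@H:8](C1CC1)[CH:2]=[CH2:7])=[O:6]` carries a trifluoromethyl group on C1 and a cyclopropyl ring on C8. C1 also holds a double bond to N4, which bears one hydrogen, and a single bond to O6. O6 links C1 to the methylene carbon C7. C7 is bonded to C2, and C2 holds a double bond to C8, drawn trans. C2 and C8 each bear one hydrogen.

As drawn, from left to right, this step is a [3,3]-sigmatropic rearrangement of an allylic imidate to an amide (the Overman type).

The six atoms N4, C1, O6, C7, C2 and C8 make up an open chain in the reactant, with N4 and C8 as its two ends. The bond N4-C8 forms and joins those ends. The bond O6-C7, the middle link of the chain, breaks. At the saddle point the six reacting atoms form a ring of six atoms, a chair. C1-O6 rises to a double bond and N4-C1 drops to a single bond: C1 now bears a carbonyl oxygen, the trifluoromethyl group and N4, and N4 bears its hydrogen, C1 and C8. C7-C2 rises to a double bond and C2-C8 drops to a single bond: C7 is now the methylene end of a vinyl group. C8 now bears that vinyl group, N4, the cyclopropyl ring and one hydrogen, four different groups, and the product is drawn with one defined configuration at this new stereocentre.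

Counted from the reactant at its lowest located minimum: electronic energies, gas phase, geometries from B3LYP-D3(BJ)/def2-SVP throughout. From M06-2X/def2-TZVP to ωB97M-V/def2-TZVP this step's barrier goes from 37.3 kcal/mol to 34.8 kcal/mol: by -2.5 kcal/mol. Among the 85 steps of its class computed alike the median move is -2.1 kcal/mol; between -3.0 kcal/mol and -1.4 kcal/mol lie eight of ten: this step lies inside that span. The barrier at M06-2X/def2-TZVP with the class's median added came within 0.9 kcal/mol of the barrier at ωB97M-V/def2-TZVP in eight of ten or more of these steps: allow for as much on a next step of the class. This step's own sum, 35.2 kcal/mol, misses its barrier at ωB97M-V/def2-TZVP by 0.4 kcal/mol: within the allowance; taken as it is, the barrier at M06-2X/def2-TZVP misses that at ωB97M-V/def2-TZVP by 2.5 kcal/mol; this step is itself among the 85 steps counted.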